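`Fc1cccc(C[N+:1]([B-:8](F)(F)[CH2:9][CH:2]=[CH2:4])=[CH2:3])c1`

In the reactant, N1 carries three groups: a benzyl group with one fluorine on its ring, the methylene carbon C3 joined through a double bond, and B8. B8 carries two fluorines and an allyl chain attached through C9; C2 stands next to C9, and C4 is the terminal carbon of the chain's double bond. N1 bears the formal positive charge and B8 the formal negative one. The reaction as drawn is `Fc1cccc(C[N+:1]([B-:8](F)(F)[CH2:9][CH:2]=[CH2:4])=[CH2:3])c1>>Fc1cccc(C[N:1]([B:8](F)F)[CH2:3][CH2:4][CH:2]=[CH2:9])c1`. The step drawn here, read from left to right, is a transfer of the allyl group from boron to the imine carbon within the adduct of an allylborane with an imine, over a ring of six, giving an aminoborane.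

Setting the two sides against each other, C4-C3 forms and C9-B8 breaks. C4-C2 drops to a single bond, C2-C9 rises to a double bond, and N1-C3 drops to a single bond. The formal charges are gone from the product, where the chain stands on C3 and its double bond ends at C9. At the transition state, the reacting atoms make up a ring of six atoms in a boat shape. How high is the barrier to this reorganisation, and what value does it take when the energy of the same structures is evaluated at another level of theory?

The setting, unless another is named: electronic energy, ωB97M-V/def2-TZVP//B3LYP-D3(BJ)/def2-SVP, the gas phase, with a barrier measured from the reactant at its lowest located minimum. In this setting the step meets a 17.0 kcal/mol barrier at ωB97M-V/def2-TZVP//B3LYP-D3(BJ)/def2-SVP in the gas phase, in electronic energy, above the reactant at its lowest located minimum. The same saddle point carries other values beside this one. Level after level on the same structures (the saddle point and the minima on both sides, from B3LYP-D3(BJ)/def2-SVP), the barrier in electronic energy above the reactant at its lowest located minimum in the gas phase reads 12.0 kcal/mol at B3LYP-D3(BJ)/def2-SVP, 13.8 kcal/mol at B3LYP-D3(BJ)/def2-TZVP, 12.3 kcal/mol at PBE0-D3(BJ)/def2-TZVP, 16.3 kcal/mol at ωB97X-D/6-311+G(d,p) and 17.0 kcal/mol at ωB97M-V/def2-TZVP. Each value can be set against the level of the geometry itself. The first comparison stays with one functional: in electronic energy in the gas phase, the change from B3LYP-D3(BJ)/def2-SVP to B3LYP-D3(BJ)/def2-TZVP//B3LYP-D3(BJ)/def2-SVP raises the barrier, counted from the reactant at its lowest located minimum, by 1.8 kcal/mol. Beside it stands a second comparison: in electronic energy in the gas phase, the change from B3LYP-D3(BJ)/def2-SVP to PBE0-D3(BJ)/def2-TZVP//B3LYP-D3(BJ)/def2-SVP moves the barrier, counted from the reactant at its lowest located minimum, by 0.3 kcal/mol: the two values count as about the same. A third completes the set: in electronic energy in the gas phase, the change from B3LYP-D3(BJ)/def2-SVP to ωB97X-D/6-311+G(d,p)//B3LYP-D3(BJ)/def2-SVP raises the barrier, counted from the reactant at its lowest located minimum, by 4.3 kcal/mol.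

The path leads to the aminoborane `C=CCCN(Cc1cccc(F)c1)B(F)F`. The calculation finds a reaction energy of -25.4 kcal/mol at B3LYP-D3(BJ)/def2-SVP in the gas phase, in electronic energy, between the minima at the two ends of the path. The step has a reaction energy of -25.8 kcal/mol at ωB97M-V/def2-TZVP//B3LYP-D3(BJ)/def2-SVP in the gas phase, in electronic energy, between the minima at the two ends of the path.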